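In `CC(=O)/[CH:7]=[CH:9]/[CH2:8][N:4]=[N+:3]=[N-:1]>>CC(=O)[C@@H:7]([CH:9]=[CH2:8])[N:1]=[N+:3]=[N-:4]`, N1-C7 forms. N4-C8 breaks. As drawn, from left to right, this step is a [3,3]-sigmatropic shift of an allylic azide (Winstein rearrangement). What do you start from? You have an open chain with a methyl ketone at one end, its carbonyl group attached to C7. C7 is joined by a trans double bond to C9, and C9 carries the methylene carbon C8. C8 bears the azide through N4, with N3 in the middle and N1, carrying the negative formal charge, at the outer end. What is new in the product? C9-C7 drops to a single bond and C8-C9 rises to a double bond, which leaves C8 as a terminal methylene. C7 is now a stereocentre bearing hydrogen, the carbonyl group, the vinyl group and the azide through N1. N4 is the azide's outer end and carries the negative formal charge. The two barriers are taken from the reactant at its lowest located minimum; one level serves throughout, B3LYP-D3(BJ)/def2-SVP in the gas phase, for geometries and harmonic frequencies too; in this class one molecule passes through the saddle point. The zero-point energy is the vibrational energy left at absolute zero; the saddle point's share less the starting point's is added to the electronic barrier. In electronic energy the barrier is 26.0 kcal/mol, with zero-point energy 25.0 kcal/mol: this step's correction comes to -1.0 kcal/mol. 71 steps counted for the class: a median correction of -1.4 kcal/mol, four in five between -1.6 kcal/mol and -1.1 kcal/mol; this step's correction lies over that range. Taking 1.4 kcal/mol off the electronic barrier of each of these steps gave the one with zero-point energy to within 0.3 kcal/mol in at least four cases in five: the margin to keep. What the median correction gives here, 24.6 kcal/mol, misses the computed 25.0 kcal/mol by 0.4 kcal/mol: outside the margin.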